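Let us put the reactant on the board: `[CH3:5]/[N:4]=[N:8]\[CH3:6]`. What sits on the reacting atoms? Each of the two nitrogens, N4 and N8, carries one methyl group and nothing else: C5 is bonded to N4, C6 is bonded to N8, and the two nitrogens are drawn with a double bond between them. The methyl groups are drawn on the same side of that double bond. The products are `[N:4]([N:8]=[CH2:6])=[CH2:5]` and `[H][H]`.

Which bonds have to change? C5-H5 breaks and C6-H6 breaks, one hydrogen from each methyl group. H6-H5 forms, and that gives the dihydrogen. In the heavy-atom chain, C5-N4 rises to a double bond, C6-N8 rises to a double bond, and N8-N4 drops to a single bond. Count the reacting atoms around: H5, C5, N4, N8, C6, H6. That is a ring of six atoms at the saddle point, and the two sides of the ring are drawn alike.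

What would one expect from the drawing alone? The forecaster reasoned that the methyl carbon-hydrogen bonds are strong and, mistakenly, that they are unactivated (they are in fact alpha to the double bond between the nitrogens), so that stretching two of them at once should supply a large part of the barrier. It reasoned that the weak pi bond between the nitrogens and the conjugated product should give some compensation. The forecaster concluded that the barrier would still be that of an uncatalysed dehydrogenation. For the geometry, the forecaster pictured both carbon-hydrogen bonds clearly stretched, and it expected the new bond between the hydrogens to be still longer than in dihydrogen itself. The forecaster judged that the carbon-hydrogen bonds would have to be largely broken before the new bond could gain strength, so it expected C5-H5 to have come further in bond order than H6-H5.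

Now the saddle point itself. For the new bond, the calculation gives H6-H5 measuring 0.90 Å at the transition state. On that length, the forecast of 1.00 Å for H6-H5 came out 0.10 Å too long, which counts as a hit. How do the two breaking bonds compare? The calculation finds that C6-H6 at the transition state, 1.61 Å, and C5-H5, 1.61 Å, are about the same. On the breaking bond, the blind forecast of 1.45 Å for C5-H5 at the transition state came out 0.16 Å too short.

How far has each bond come? A word on the measure: bond orders are Wiberg bond orders in the IAO basis and charges are IAO charges, at B3LYP-D3(BJ)/def2-SVP on the data set's geometries. For the two breaking bonds, at the transition state, C6-H6 and C5-H5 are about equally far along. In shares of the change, C5-H5 has made 65% of its change in bond order at the transition state, and H6-H5 has made 57% of its change in bond order. On breaking against forming: the blind forecast that C5-H5 would be further along than H6-H5 at the transition state has the numbers leaning in its favour: they put C5-H5 ahead, though not by enough on every measure for a firm call. Does the chain of heavy atoms show the change too? The calculation gives a C5-N4 bond order of 1.52 at the transition state, a C6-N8 bond order of 1.52 and an N8-N4 bond order of 1.40. As to where the saddle point stands between the two sides, this is a late transition state.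

Only now do we ask how high the barrier is, and we need a convention for that: barriers are counted from the reactant as the data set optimised it on its own; unless something else is named they are given in electronic energy, in the gas phase, at B3LYP-D3/TZVP. The energies are the RGD1 data set's own, at B3LYP-D3/TZVP; the set assigned the saddle point to this reaction with a trained classifier and reports no path followed from it at a DFT level; bond orders and charges are ours, at B3LYP-D3(BJ)/def2-SVP on the data set's geometries. The calculation gives a 60.9 kcal/mol barrier in electronic energy at B3LYP-D3/TZVP in the gas phase (above the reactant as the data set optimised it on its own). On the height, the blind forecast of 58.0 kcal/mol for the barrier in electronic energy at B3LYP-D3/TZVP in the gas phase (above the reactant as the data set optimised it on its own) came out 2.9 kcal/mol too low. How do the two sides compare? The calculation gives a reaction energy of 20.6 kcal/mol in electronic energy at B3LYP-D3/TZVP in the gas phase (between the molecules of the two sides, each as the data set optimised it on its own). For the way back, adding dihydrogen to the product, the calculation gives a 40.3 kcal/mol reverse barrier in electronic energy at B3LYP-D3/TZVP in the gas phase (above the separate products, each as the data set optimised it on its own).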